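The bonds to be made and broken are read from the labelled reaction: `C/[N+:7]([CH2-:4])=[CH:5]/C#N.COC[C:9]#[CH:3]>>COC[C:9]1=[CH:3][CH2:4][N:7](C)[C@@H:5]1C#N`. The step drawn here, read from left to right, is a 1,3-dipolar cycloaddition of an azomethine ylide to an alkyne. Two bonds form, C5-C9 and C4-C3, and no bond breaks as drawn. The alkyne bond C9-C3 drops to a double bond, and the ylide's N7-C5 double bond drops to a single bond. The ylide `[CH2-:4]/[N+:7](C)=[CH:5]\C#N` is built on three atoms: C4, N7 and C5. C4 is a methylene end with two hydrogens and a formal negative charge. N7 carries the formal positive charge and a methyl group, and a double bond joins it to C5. C5 bears one hydrogen and a cyano group. The alkyne `[CH:3]#[C:9]COC` has its triple bond between C9 and C3. C3 is the end of the chain and bears one hydrogen. C9 bears a methoxymethyl group, a methylene linked through oxygen to a methyl group. Each new bond joins an end of the ylide to an alkyne carbon: C5, the end with the cyano group, bonds to C9, the carbon with the methoxymethyl group, and C4, the methylene end, bonds to C3, the carbon with the hydrogen. The product `COC[C:9]1=[CH:3][CH2:4][N:7](C)[C@@H:5]1C#N` holds a new five-membered ring of C5, C9, C3, C4 and N7, and both formal charges are gone. N7 is a neutral ring nitrogen with its methyl group, C5 is a stereocentre bearing hydrogen and the cyano group, and the ring double bond lies between C9 and C3. On geometries from B3LYP-D3(BJ)/def2-SVP throughout: electronic energies in the gas phase, with barriers from the complex of the two partners. From the separated molecules this step's barrier at B3LYP-D3(BJ)/def2-SVP reads -1.2 kcal/mol: the minus sign means that the saddle point lies below them; they first bind to a complex 6.7 kcal/mol below them, and from that complex the barriers here are counted. The depth of the complex is no sharp number here: in a double-zeta basis close partners borrow each other's basis functions, and that lowers both the complex and the transition state by a few kcal/mol against the separated molecules. 5.5 kcal/mol at B3LYP-D3(BJ)/def2-SVP, 6.7 kcal/mol at B3LYP-D3(BJ)/def2-TZVP: this step's barrier moves by +1.2 kcal/mol between the two. The class's own record, 137 steps computed alike: a median move of +0.9 kcal/mol, eight of ten from +0.2 kcal/mol to +1.4 kcal/mol: this step lies inside that span. Add the class's median to a barrier at B3LYP-D3(BJ)/def2-SVP: in eight of ten or more of these steps the sum lay within 0.7 kcal/mol of the barrier at B3LYP-D3(BJ)/def2-TZVP; on a next step of the class allow for as much. For this step the sum is 6.4 kcal/mol and the barrier at B3LYP-D3(BJ)/def2-TZVP 6.7 kcal/mol: 0.3 kcal/mol apart, within the allowance; without the median added the miss is 1.2 kcal/mol; this step is itself among the 137 steps counted.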